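I start with the drawing: `C1CC1[N+:3](=[CH2:2])[O-:4].C/[N:5]=[CH:1]/CCC#N>>C[N:5]1[CH2:2][N:3](C2CC2)[O:4][C@H:1]1CCC#N`. In the nitrone, N3 carries a cyclopropyl ring, O4 with its negative charge, and C2 as a methylene end. In the imine, N5 carries a methyl group. C1 carries one hydrogen and a chain of two methylene units ending in a cyano group. The step drawn here, read from left to right, is a 1,3-dipolar cycloaddition of a nitrone to an imine. C2-N5 forms, and O4-C1 forms. C2-N3 drops to a single bond, and N5-C1 drops to a single bond. The product ring has five atoms: C1, N5, C2, N3 and O4. I commit to that reading.

Now the open questions. How high is the saddle point between these two ends? Which kind of energy am I quoting? From which zero do I count?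

I settle the convention: unless something else is named, an energy here is an electronic energy at ωB97M-V/def2-TZVP on geometries from B3LYP-D3(BJ)/def2-SVP in the gas phase and a barrier is counted from the separated molecules. The calculation gives a barrier that comes to 9.0 kcal/mol above the separated molecules, in electronic energy at ωB97M-V/def2-TZVP//B3LYP-D3(BJ)/def2-SVP in the gas phase.

I go through the kinds of energy in turn. Zero-point energy comes next, and I have a barrier that comes to 10.7 kcal/mol above the separated molecules, in electronic energy with zero-point energy at ωB97M-V/def2-TZVP//B3LYP-D3(BJ)/def2-SVP in the gas phase. For enthalpy I write down a barrier that comes to 10.2 kcal/mol above the separated molecules, in enthalpy at ωB97M-V/def2-TZVP//B3LYP-D3(BJ)/def2-SVP in the gas phase. Free energy is the next kind, with a barrier that comes to 23.9 kcal/mol above the separated molecules, in free energy (harmonic, 1 atm) at ωB97M-V/def2-TZVP//B3LYP-D3(BJ)/def2-SVP in the gas phase. Low modes get their own treatment now, which brings a barrier that comes to 24.5 kcal/mol above the separated molecules, in free energy (low modes after Grimme, 1 atm) at ωB97M-V/def2-TZVP//B3LYP-D3(BJ)/def2-SVP in the gas phase.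

The standard state remains. The standard state of a free energy is the reference concentration or pressure at which each species is counted. With the reference switched, I read a barrier that comes to 22.0 kcal/mol above the separated molecules, in free energy (harmonic, 1 M) at ωB97M-V/def2-TZVP//B3LYP-D3(BJ)/def2-SVP in the gas phase. I keep that reference for the low-mode treatment and reach a barrier that comes to 22.6 kcal/mol above the separated molecules, in free energy (low modes after Grimme, 1 M) at ωB97M-V/def2-TZVP//B3LYP-D3(BJ)/def2-SVP in the gas phase.

Now the zero. So far it has been the separated molecules. The other zero is the complex that the two partners form. Back in electronic energy, I count from it and reach a barrier that comes to 15.7 kcal/mol above the complex of the two partners, in electronic energy at ωB97M-V/def2-TZVP//B3LYP-D3(BJ)/def2-SVP in the gas phase. The free energy from that complex comes out as a barrier that comes to 18.2 kcal/mol above the complex of the two partners, in free energy (low modes after Grimme, 1 M) at ωB97M-V/def2-TZVP//B3LYP-D3(BJ)/def2-SVP in the gas phase. How far apart do the two zeros lie on the geometry method itself? Counted from the complex of the two partners the barrier in electronic energy at B3LYP-D3(BJ)/def2-SVP in the gas phase is 8.7 kcal/mol higher than counted from the separated molecules. The depth of the complex is no sharp number here: in a double-zeta basis close partners borrow each other's basis functions, and that lowers both the complex and the transition state by a few kcal/mol against the separated molecules.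

Where does the step lead? I read a reaction energy that comes to -11.4 kcal/mol between the minima at the two ends of the path, in electronic energy at B3LYP-D3(BJ)/def2-SVP in the gas phase. The step shows a reaction energy that comes to -17.1 kcal/mol between the minima at the two ends of the path, in electronic energy at ωB97M-V/def2-TZVP//B3LYP-D3(BJ)/def2-SVP in the gas phase.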